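B: How high is the climb in this step, `FC(F)(F)O[C:1](/[CH:4]=[CH:3]\[CH:8]=[CH2:5])=[CH:11]/[CH:2]=[CH2:6]>>FC(F)(F)O[C:1]1=[CH:4]/[CH:3]=[CH:8]\[CH2:5][CH2:6]/[CH:2]=[CH:11]\1`, and how much of the new bond exists at the top?

A: Read the chain on the left from one end: C5, C8, C3, C4, C1, C11, C2, C6, with double bonds at C5-C8, C3-C4, C1-C11 and C2-C6. C5 and C6 are the methylene ends, each carrying two hydrogens, and they lie seven bonds apart along the chain. C5-C6 forms. The drawn product holds a ring of eight carbons. As drawn, from left to right, this step is an 8 pi electrocyclic ring closure of an octatetraene. The barrier is counted from the lowest conformer of the tetraene; the reactant end of the computed path is a coiled form of the chain that lies above that conformer, so a height counted from that end is smaller and is not the barrier of the reaction.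

B: What else has to change in the drawing?

A: C5-C8, C3-C4, C1-C11 and C2-C6 each drop to a single bond. C8-C3, C4-C1 and C11-C2 each rise to a double bond. The oxygen with its trifluoromethyl group sits on C1.

B: Then the chain carries that group off centre: C1 lies three bonds from C6 and four from C5. Two questions follow from that drawing. How far apart are the ends at the top of the climb? And does charge pass from one end to the other as they meet?

A: Distance comes first. The optimised structure has C5-C6 at 2.38 Å at the transition state, and the path ends with C5-C6 at 1.53 Å at the product end of the path. By bond order is meant the Wiberg bond order in the IAO basis, by charge the IAO charge, at B3LYP-D3(BJ)/def2-SVP. In those terms the calculation has C5-C6 with a bond order of 0.28 at the transition state, and C5-C6 stands at 23% of its change in bond order. The transition state is early.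

B: And the outer double bonds, at the two ends of the chain?

A: The same structure shows C5-C8 with a bond order of 1.57 at the transition state and C2-C6 with a bond order of 1.57.

B: What about the bonds on either side of C1, where the group sits?

A: Around that carbon there are C4-C1 with a bond order of 1.30 and C1-C11 with a bond order of 1.48.

B: Now the charge on the two ends.

A: The path opens with C5 with a charge of -0.25 e at the reactant end of the path and C6 with a charge of -0.25 e. The transition state carries C5 with a charge of -0.24 e at the transition state and C6 with a charge of -0.24 e.

B: That leaves my opening question. How high is the climb?

A: The level is B3LYP-D3(BJ)/def2-TZVP//B3LYP-D3(BJ)/def2-SVP in the gas phase, the energies are given in free energy (low modes after Grimme, 1 atm) and a barrier is counted from the reactant at its lowest located minimum, unless something else is named. One set of structures, the saddle point and the minima on both sides as optimised at B3LYP-D3(BJ)/def2-SVP, gives a barrier in free energy (low modes after Grimme, 1 atm) above the reactant at its lowest located minimum in the gas phase of 13.3 kcal/mol at B3LYP-D3(BJ)/def2-SVP, 12.5 kcal/mol at B3LYP-D3(BJ)/6-31G(d), 15.8 kcal/mol at M06-2X/def2-TZVP, 16.2 kcal/mol at ωB97M-V/def2-TZVP and 13.6 kcal/mol at B3LYP-D3(BJ)/def2-TZVP.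

B: Does a surrounding medium change that picture?

A: Take two continuum models at opposite ends of the choice. Going from the gas phase to the SMD (solvation model based on density) continuum model of acetonitrile at B3LYP-D3(BJ)/def2-SVP, in electronic energy, moves the barrier, counted from the reactant at its lowest located minimum, by 0.2 kcal/mol: the two values count as about the same. Going from the gas phase to the SMD (solvation model based on density) continuum model of toluene at B3LYP-D3(BJ)/def2-SVP, in electronic energy, moves the barrier, counted from the reactant at its lowest located minimum, by 0.5 kcal/mol: the two values count as about the same.

B: Where does the step end, once the ring is closed?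

A: The ring lies at a reaction energy of -7.0 kcal/mol at B3LYP-D3(BJ)/def2-TZVP//B3LYP-D3(BJ)/def2-SVP in the gas phase, in free energy (low modes after Grimme, 1 atm), between the reactant and the product, each at its lowest located minimum.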